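`C[C@@H:4](c1ccoc1)[OH:5].C[N:6]=[CH2:8]>>C[C:4](c1ccoc1)=[O:5].C[NH:6][CH3:8]`

`C[C@H:4](C1CCC1)[OH:5].C[N:6]=[CH2:8]>>C[C:4](C1CCC1)=[O:5].C[NH:6][CH3:8]`

One class holds both reactions shown: taken from left to right as drawn, either one is an uncatalysed transfer of two hydrogens from an alcohol to an imine. Both reactions have the same imine on the left-hand side, with N6 carrying a methyl group and joined by a double bond to the methylene carbon C8. Both alcohols also have the same reacting core: C4 carries a methyl group, H4 and the oxygen O5, and O5 carries H5. On the right-hand side of each reaction stand a ketone and an amine. The amine is the same in both, with N6 carrying the former H5 and two methyl groups, one of them formed from C8 and H4. Two new bonds stand on the right-hand side, H4-C8 and H5-N6, and two are gone, H4-C4 and O5-H5. C4-O5 rises to a double bond, and C8-N6 drops to a single bond. The one group changed is the group on C4. In the 3-furyl member it is a five-membered furan ring, bonded to C4 through a ring carbon that is separated from the ring oxygen by one further ring carbon. In the cyclobutyl member it is a four-membered ring of carbon atoms, bonded to C4 through one ring carbon. On each side this group sits directly on C4, an atom whose bonds change: the hydroxyl-bearing carbon on the left, the carbonyl carbon on the right.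

What is compared throughout is the reaction energy at B3LYP-D3(BJ)/def2-SVP in the gas phase; the structures of reactants and products were optimised once, at B3LYP-D3(BJ)/def2-SVP, and their harmonic frequencies come from that level too; which member has the lower, that is the more negative, reaction energy is said only for differences above 1.0 kcal/mol; one definition serves both members: right-hand side less left-hand side, taken between the separate, relaxed molecules of the two sides; zero-point correction means adding, for each molecule, the energy that its harmonic vibrations keep at absolute zero. For the reaction energy in electronic energy the calculation returns -16.2 kcal/mol for the 3-furyl member and -12.9 kcal/mol for the cyclobutyl member; the two differ by 3.3 kcal/mol, with the 3-furyl member the lower. The 3-furyl member has a reaction energy of -16.0 kcal/mol in the zero-point-corrected energy, the cyclobutyl member one of -12.7 kcal/mol; the 3-furyl member's reaction energy is the lower of the two, by 3.3 kcal/mol. Subtracting the 3-furyl member's reaction energy from the cyclobutyl member's gives the energy of a formal exchange: the cyclobutyl member's reaction forwards, the 3-furyl member's backwards. The step from electronic energy to the zero-point-corrected energy changes the reaction energy of the 3-furyl member by +0.2 kcal/mol and that of the cyclobutyl member by +0.2 kcal/mol; the difference is +3.3 kcal/mol both times: unchanged to the tenth. In this class, where 133 pairs of 123 reactions are counted, this change of the kind of energy shifts a reaction energy by 0.3 kcal/mol and the difference within a pair by 0.2 kcal/mol, median sizes; in eight pairs out of ten the difference changes by at most 0.3 kcal/mol; a lower member can be named in electronic energy in 91 pairs: in the zero-point-corrected energy the same member is lower in 90, the other in none, and the call is too close in 1; this pair was itself counted. Looking ahead to the next pair of this class, no correction is applied: the difference in electronic energy is taken over in the zero-point-corrected energy, and eight times out of ten that misses by 0.3 kcal/mol or less; in 90 of the 91 ranked pairs the lower member stays the same; one reaction energy alone shifts by 0.3 kcal/mol in the median, more than the 0.2 kcal/mol of a difference but short of double; agreement between the two settings is counted; the accuracy of the harmonic treatment is a separate matter. The rule holds exactly here: the difference is the same to the tenth at both settings; the ranking is the same both times: the 3-furyl member lies lower in electronic energy and in the zero-point-corrected energy.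

How often such an estimate holds was counted on some computed cases of the class; for further cases it may hold less often.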